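What does "the barrier" of the step `CCC[C:5]#[N+:3][N-:8]C.CS(=O)(=O)[C:7]#[N:2]>>CCC[c:5]1[n:3][n:8](C)[c:7](S(C)(=O)=O)[n:2]1` amount to, and how many numbers can correctly carry that name?

Two bonds have to be made, C5-N2 and N8-C7, and no bond is drawn as breaking. C5 carries the propyl chain in `CCC[C:5]#[N+:3][N-:8]C`, and N8 carries the methyl group there. C7 carries the methylsulfonyl group in `CS(=O)(=O)[C:7]#[N:2]`. C5-N3 and N2-C7 are drawn triple in the reactants and remain as ring bonds in the product. The product `CCCc1nc(S(C)(=O)=O)n(C)n1` holds a five-membered ring. As drawn, from left to right, this step is a 1,3-dipolar cycloaddition of a nitrile imine to a cyano group.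

How high does the saddle point stand above the complex of the two partners? Does that height stay put when the kind of energy, the level of theory or the medium changes?

Unless something else is named, an energy here is an electronic energy at ωB97M-V/def2-TZVP on geometries from B3LYP-D3(BJ)/def2-SVP in the gas phase and a barrier is counted from the complex of the two partners. The saddle point of this step carries a 3.3 kcal/mol barrier in electronic energy above the complex of the two partners at ωB97M-V/def2-TZVP//B3LYP-D3(BJ)/def2-SVP in the gas phase.

What happens with the first correction to the bare electronic energy? The same saddle point carries a 3.2 kcal/mol barrier in electronic energy with zero-point energy above the complex of the two partners at ωB97M-V/def2-TZVP//B3LYP-D3(BJ)/def2-SVP in the gas phase.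

The next quantity is the heat taken up at constant pressure in passing from the starting minimum to the saddle point. On that scale the step has a 2.6 kcal/mol barrier in enthalpy above the complex of the two partners at ωB97M-V/def2-TZVP//B3LYP-D3(BJ)/def2-SVP in the gas phase.

And what of free energy? With harmonic vibrations the step has a 3.9 kcal/mol barrier in free energy (harmonic, 1 atm) above the complex of the two partners at ωB97M-V/def2-TZVP//B3LYP-D3(BJ)/def2-SVP in the gas phase. Treating the low modes after Grimme brings a 3.9 kcal/mol barrier in free energy (low modes after Grimme, 1 atm) above the complex of the two partners at ωB97M-V/def2-TZVP//B3LYP-D3(BJ)/def2-SVP in the gas phase. Changing the standard state as well brings a 3.9 kcal/mol barrier in free energy (low modes after Grimme, 1 M) above the complex of the two partners at ωB97M-V/def2-TZVP//B3LYP-D3(BJ)/def2-SVP in the gas phase.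

What does each level of theory give on the same geometries? Keeping the structures of the saddle point and of the minima on both sides as B3LYP-D3(BJ)/def2-SVP gave them, the barrier in electronic energy above the complex of the two partners in the gas phase is 3.2 kcal/mol at B3LYP-D3(BJ)/def2-SVP, 1.7 kcal/mol at B3LYP/6-31G(d), 3.5 kcal/mol at M06-2X/6-311+G(d,p), 3.0 kcal/mol at ωB97X-D/6-311+G(d,p) and 3.3 kcal/mol at ωB97M-V/def2-TZVP. With B3LYP-D3(BJ)/def2-SVP as the reference, B3LYP/6-31G(d)//B3LYP-D3(BJ)/def2-SVP gives a barrier, counted from the complex of the two partners, that is 1.5 kcal/mol lower, in electronic energy in the gas phase.

The medium comes last. For the first solvent, at B3LYP-D3(BJ)/def2-SVP, in electronic energy, a conductor-like polarizable continuum model of acetonitrile in place of the gas phase moves the barrier, counted from the complex of the two partners, by 0.8 kcal/mol: the two values count as about the same. Turning to the other solvent, at B3LYP-D3(BJ)/def2-SVP, in electronic energy, a conductor-like polarizable continuum model of toluene in place of the gas phase moves the barrier, counted from the complex of the two partners, by 0.5 kcal/mol: the two values count as about the same.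

The step ends with a -85.2 kcal/mol reaction energy in electronic energy between the minima at the two ends of the path at B3LYP-D3(BJ)/def2-SVP in the gas phase. The path also carries a -90.7 kcal/mol reaction energy in electronic energy between the minima at the two ends of the path at ωB97M-V/def2-TZVP//B3LYP-D3(BJ)/def2-SVP in the gas phase.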